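`O[CH3:9].C[C-:6]=[N+:7]=[CH2:8]`

The bonds come before anything else. C9-C6 forms. C8-H9 forms. C9-H9 breaks. That is my list, read straight off `O[CH3:9].C[C-:6]=[N+:7]=[CH2:8]>>C/[C:6](=[N:7]/[CH3:8])[CH2:9]O`.

Now the molecules. One is `[CH3:9]O`. Its carbon C9 carries H9 and a hydroxyl group. The other is `[CH2:8]=[N+:7]=[C-:6]C`. There C6 bears the formal negative charge and a methyl group, N7 bears the formal positive charge, and C8 is the methylene end. C6, N7 and C8 stand in a row.

I follow the atoms. H9 leaves C9 and goes to C8. C9 attaches to C6. Both ends of the three-atom row are used in the same step. The product is `[CH3:8]/[N:7]=[C:6](/C)[CH2:9]O`. C8 with H9 is now a methyl group on N7.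

I count the reacting atoms at the saddle point: C9, H9, C8, N7, C6. A ring of five atoms.

The saddle point and the minima on both sides were optimised at B3LYP-D3(BJ)/def2-SVP. The other levels are single points on those geometries.

What is open? How high is the barrier? How much does the number move when the level changes?

I fix the convention now: unless something else is named, an energy here is an electronic energy at B3LYP-D3(BJ)/def2-SVP in the gas phase, and a barrier is counted from the separated molecules.

Shifts before barriers. I stay with the same basis set to begin: set against B3LYP-D3(BJ)/def2-SVP, B3LYP/def2-SVP//B3LYP-D3(BJ)/def2-SVP raises the barrier, counted from the separated molecules, by 4.3 kcal/mol, both in electronic energy in the gas phase.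

Then the remaining level: set against B3LYP-D3(BJ)/def2-SVP, M06-2X/def2-TZVP//B3LYP-D3(BJ)/def2-SVP raises the barrier, counted from the separated molecules, by 3.9 kcal/mol, both in electronic energy in the gas phase.

Now the barriers themselves, in the same order. For the geometry's own level the calculation finds a barrier of 36.4 kcal/mol in electronic energy above the separated molecules at B3LYP-D3(BJ)/def2-SVP in the gas phase.

The next single point yields a barrier of 40.7 kcal/mol in electronic energy above the separated molecules at B3LYP/def2-SVP//B3LYP-D3(BJ)/def2-SVP in the gas phase.

The remaining single point comes out as a barrier of 40.3 kcal/mol in electronic energy above the separated molecules at M06-2X/def2-TZVP//B3LYP-D3(BJ)/def2-SVP in the gas phase.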